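As drawn, `CN[CH:9]([OH:8])[C:6](C)(C)O>>CN[CH:9]=[O:8].C[CH:6](C)O` has a methylamino group, a hydroxyl group and one hydrogen on C9, and two methyl groups and a second hydroxyl group on the neighbouring C6. The reactant `CN[CH:9]([OH:8])[C:6](C)(C)O` is a single open-chain molecule, and the four reacting atoms lie close together in it: C6 is bonded to C9, C9 to O8, and O8 to H8.

The steps of one class all share one pattern of changing bonds between the same elements; in this step a carbon-hydrogen bond forms, a carbon-carbon bond breaks, a hydrogen-oxygen bond breaks and a carbon-oxygen single bond becomes a double bond; the members are steps that start from one molecule, taken from two public data sets and computed anew. Membership goes by the changing bonds and by which of them share an atom, not by what else the molecule bears; the largest member has 10 non-hydrogen atoms.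

Which atom receives H8? It is C6, which bears no hydrogen in the reactant. H8-O8 breaks and C6-H8 forms.

What becomes of the carbon chain? C6-C9 breaks, and the one molecule becomes two.

What becomes of O8? It keeps its bond to C9 and loses its hydrogen, and C9-O8 rises to a double bond.

Which ring appears along the way? At the saddle point the reacting atoms C6, C9, O8 and H8 form a ring of four atoms.

What is new in the products? In the amide `CN[CH:9]=[O:8]`, C9 now bears a double bond to O8 in place of its link to C6. In the alcohol `C[CH:6](C)O`, isopropanol, C6 now bears the former H8 in place of its link to C9.

In this class one molecule passes through the saddle point; its barriers here are measured from the minimum at the reactant end of the path, at B3LYP-D3(BJ)/def2-SVP, on that level's own geometries and harmonic frequencies, the gas ideal at 1 atm, 298.15 K. From electronic to Gibbs free energy a barrier adds three changes: zero-point energy, thermal enthalpy, and entropy times minus the temperature. In electronic energy the barrier is 66.9 kcal/mol, in free energy 60.8 kcal/mol: this step's correction comes to -6.1 kcal/mol. By itself the entropy term is -1.8 kcal/mol: on one molecule's way to the saddle point, translation and nearly all rotation stay as they were. -5.2 kcal/mol is the median correction over 191 of the class's steps, and -6.4 kcal/mol to -3.9 kcal/mol holds four in five of them; the step told here lies inside that range. An estimate for a further step of the class: its electronic barrier with 5.2 kcal/mol taken off, give or take 1.3 kcal/mol; at least four counted steps in five bear that out. Applied here the rule yields 61.7 kcal/mol, the calculation 60.8 kcal/mol; that leaves 0.9 kcal/mol, which is inside the margin.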